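The groups on and next to the reacting atoms can be read straight from the structures. In the carbodiimide `CN=[C:2]=[N:6]C1CCC1`, a cyclobutyl group, a ring of four carbon atoms, sits on N6, and a methyl group sits on the second nitrogen attached to C2. The partner is acetic acid, `C[C:8](=[O:1])[OH:9]`, with a methyl group on C8 and H9 on O9. The product side is a single molecule, `C/N=[C:2](/[NH:6]C1CCC1)[O:1][C:8](C)=[O:9]`. The step drawn here, read from left to right, is an addition of a carboxylic acid to a carbodiimide over a ring of six, giving the O-acylisourea.

The hydrogen H9 belongs to O9 on the reactant side and to N6 on the product side: the O9-H9 bond breaks and the N6-H9 bond forms. The carbon C2, which carries no oxygen in the carbodiimide, is joined to the acid in the new C2-O1 bond, and N6-C2 drops to a single bond. The two oxygen atoms of the acid exchange their parts. O1, the carbonyl oxygen of the acid, becomes the bridge between C2 and C8, and O1-C8 drops to a single bond. O9, the hydroxyl oxygen of the acid, becomes the carbonyl oxygen of the acetyl group, and C8-O9 rises to a double bond. Every atom of both reactants stands in the product, and neither side carries a formal charge.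

In this class two molecules become one; everything here is at B3LYP-D3(BJ)/def2-SVP in the gas phase, the geometries and harmonic frequencies too; both reaction energies are taken between the separate, relaxed molecules of the two sides, the reactant side's energy being taken off the product side's. A correction of +2.5 kcal/mol leads from this step's reaction energy of -20.7 kcal/mol in electronic energy to -18.2 kcal/mol with zero-point energy. Every vibration keeps some energy even at absolute zero, its zero-point energy; two molecules end as one, so free motion has turned into further vibrations, and the product side holds more zero-point energy. Taking every class together, over 22,029 computed steps in which two molecules become one, none larger than 28 non-hydrogen atoms, the correction has a median of +4.5 kcal/mol, and four in five lie between +3.4 kcal/mol and +5.6 kcal/mol; so a step of no known class is estimated by its electronic reaction energy plus 4.5 kcal/mol, with 1.1 kcal/mol as the margin. That margin comes from the classes counted, most of them cycloadditions, and holds less often outside them. Set apart as this class, 49 counted steps show a median correction of +2.6 kcal/mol, with +2.4 kcal/mol to +2.9 kcal/mol for four in five; this step's own correction lies inside that range. The class's rule gives a further step's reaction energy with zero-point energy as its electronic reaction energy plus 2.6 kcal/mol, give or take 0.3 kcal/mol, as far as that range reaches from the median; neither margin says how accurate a reaction energy is at this level: each measures the spread of the correction. The coarser rule, worked on this step, gives -16.2 kcal/mol where the calculation has -18.2 kcal/mol: 2.0 kcal/mol apart, outside the coarser rule's margin of 1.1 kcal/mol. With the class known, -20.7 kcal/mol plus 2.6 kcal/mol comes to -18.1 kcal/mol, which leaves 0.1 kcal/mol to the computed -18.2 kcal/mol, inside the class's margin of 0.3 kcal/mol; here the class's rule comes nearer.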